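Question: how high is the barrier of this azide and alkyne step, and which number stands for it?

In the azide `CC[N:5]=[N+:8]=[N-:6]`, N5 carries the ethyl group and is bonded to the central N8, and N6 stands at the open end of the chain. In the alkyne `Clc1cccc([C:1]#[CH:3])c1`, C1 carries the benzene ring, whose chlorine stands meta to the alkyne, and C3 is the terminal carbon with one hydrogen. The step as drawn is `CC[N:5]=[N+:8]=[N-:6].Clc1cccc([C:1]#[CH:3])c1>>CC[n:5]1[n:8][n:6][cH:3][c:1]1-c1cccc(Cl)c1`.

The step drawn here, read from left to right, is a 1,3-dipolar cycloaddition of an azide to an alkyne.

Two bonds form, N5-C1 and N6-C3, and a ring of five atoms closes: N5, N8, N6, C3 and C1. The ethyl group and the chlorophenyl group end up on neighbouring ring atoms, N5 and C1.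

The forecaster reasoned that both reactants are closed-shell and that the azide would have to bend out of linearity while the alkyne bends. The forecaster judged that the two groups on neighbouring atoms would push the barrier up slightly. It expected the chlorophenyl group to help a little by conjugating with the alkyne. On the whole step, the forecaster reasoned that two pi bonds would be traded for two sigma bonds and that an aromatic ring would be created. A strongly exothermic step should result.

One saddle point can be quoted as several numbers, and an answer names its convention before it names a value. Here, energies are given in electronic energy at ωB97M-V/def2-TZVP//B3LYP-D3(BJ)/def2-SVP in the gas phase and a barrier is counted from the separated molecules, unless something else is named. The calculation finds a barrier of 18.0 kcal/mol at ωB97M-V/def2-TZVP//B3LYP-D3(BJ)/def2-SVP in the gas phase, in electronic energy, above the separated molecules. For the height of this saddle point, the blind forecast of 26.5 kcal/mol for the barrier in electronic energy above the separated molecules at ωB97M-V/def2-TZVP//B3LYP-D3(BJ)/def2-SVP in the gas phase turned out 8.5 kcal/mol too high.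

The next question is what the level of theory does to that number. On the geometries optimised at B3LYP-D3(BJ)/def2-SVP, the saddle point's and those of the minima on both sides, the barrier in electronic energy above the separated molecules in the gas phase comes to 12.5 kcal/mol at B3LYP-D3(BJ)/def2-SVP, 11.3 kcal/mol at B3LYP-D3(BJ)/6-31G(d), 16.4 kcal/mol at B3LYP-D3(BJ)/def2-TZVP, 20.7 kcal/mol at M06-2X/def2-TZVP and 18.0 kcal/mol at ωB97M-V/def2-TZVP. Read against the level of the geometries, going from B3LYP-D3(BJ)/def2-SVP to B3LYP-D3(BJ)/6-31G(d)//B3LYP-D3(BJ)/def2-SVP, in electronic energy in the gas phase, lowers the barrier, counted from the separated molecules, by 1.2 kcal/mol. A second comparison has the same start: going from B3LYP-D3(BJ)/def2-SVP to B3LYP-D3(BJ)/def2-TZVP//B3LYP-D3(BJ)/def2-SVP, in electronic energy in the gas phase, raises the barrier, counted from the separated molecules, by 3.9 kcal/mol. The third shares that start as well: going from B3LYP-D3(BJ)/def2-SVP to M06-2X/def2-TZVP//B3LYP-D3(BJ)/def2-SVP, in electronic energy in the gas phase, raises the barrier, counted from the separated molecules, by 8.2 kcal/mol.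

The step leads to the ring `CCn1nncc1-c1cccc(Cl)c1`. The path ends with a -69.9 kcal/mol reaction energy at ωB97M-V/def2-TZVP//B3LYP-D3(BJ)/def2-SVP in the gas phase, in electronic energy, between the minima at the two ends of the path. The geometry level gives a -67.5 kcal/mol reaction energy at B3LYP-D3(BJ)/def2-SVP in the gas phase, in electronic energy, between the minima at the two ends of the path. The separated molecules give a -74.6 kcal/mol reaction energy at ωB97M-V/def2-TZVP//B3LYP-D3(BJ)/def2-SVP in the gas phase, in electronic energy, between the separate, relaxed molecules of the two sides. The blind forecast of -62.0 kcal/mol for the reaction energy in electronic energy between the separate, relaxed molecules of the two sides at ωB97M-V/def2-TZVP//B3LYP-D3(BJ)/def2-SVP in the gas phase turned out 12.6 kcal/mol too high.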